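`N#Cc1cccc([C@:5]23O[C@H:6]([CH:9]=[CH:2]2)[C:4](C(F)(F)F)=[C:8]3C(F)(F)F)c1>>N#Cc1cccc(-[c:5]2o[cH:6][cH:9][cH:2]2)c1.FC(F)(F)[C:4]#[C:8]C(F)(F)F`

`FC(F)(F)[C:4]1=[C:8](C(F)(F)F)[C@@H:5]2O[C@H:6]1[CH:9]=[CH:2]2>>FC(F)(F)[C:4]#[C:8]C(F)(F)F.o1[cH:5][cH:2][cH:9][cH:6]1`

The two reactions drawn here belong to one class: read from left to right, each is a retro-Diels-Alder loss of an alkyne from a 7-oxanorbornadiene to a furan.

One group separates the two starting materials: C5 carries a 3-cyanophenyl group in the 3-cyanophenyl member and a hydrogen atom in the hydrogen member. Each starting material is a bicyclic ether, built on a six-membered carbon ring of C5, C2, C9, C6, C4 and C8, with an oxygen bridge between C5 and C6. That ring holds two carbon-carbon double bonds, one between C2 and C9 and the other between C4 and C8. C4 and C8 each carry a trifluoromethyl group.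

In both reactions C5-C8 and C6-C4 break, and no bond forms between atoms that were apart. This cuts the two-carbon unit C4 and C8 out of the bicycle. C4-C8 rises to a triple bond. C5-C2 and C9-C6 each rise to a double bond, and C2-C9 drops to a single bond. The oxygen stays bonded to C5 and C6, and these three atoms with C2 and C9 make up the five-membered furan ring.

The changed group sits directly on C5, an atom that loses a bond. In the 3-cyanophenyl member, the cyano group stands on the phenyl ring, meta to the attachment at C5 and away from the reacting atoms. The 3-cyanophenyl member gives a furan with the 3-cyanophenyl group on C5, and the hydrogen member gives plain furan. Both give the same alkyne, with a trifluoromethyl group on C4 and on C8.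

The two barriers have one kind of zero: the reactant at its lowest located minimum; each structure is the one optimised at B3LYP-D3(BJ)/def2-SVP, whatever the level of its energy; electronic energy and the gas phase hold for every barrier here; gaps of 1.0 kcal/mol or less are left uncalled.

The barriers at M06-2X/def2-TZVP are 31.4 kcal/mol for the 3-cyanophenyl member and 34.0 kcal/mol for the hydrogen member: the 3-cyanophenyl member has the lower one, by 2.6 kcal/mol.

For the 3-cyanophenyl member the barrier at ωB97M-V/def2-TZVP is 35.8 kcal/mol, for the hydrogen member it is 37.9 kcal/mol; between the two lies a gap of 2.1 kcal/mol, the 3-cyanophenyl member being the lower.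

From M06-2X/def2-TZVP to ωB97M-V/def2-TZVP the 3-cyanophenyl member's barrier moves by +4.4 kcal/mol and the hydrogen member's by +3.9 kcal/mol: the gap (the hydrogen member's barrier less the 3-cyanophenyl member's) goes from +2.6 kcal/mol to +2.1 kcal/mol and so moves by 0.5 kcal/mol.

For the 202 pairs counted in this class, which 157 reactions make up, the median size of a barrier's move is 3.9 kcal/mol, that of a gap's move 0.2 kcal/mol; 0.4 kcal/mol or less holds for eight of ten gaps; the order that is called at M06-2X/def2-TZVP, in 83 pairs, stands at ωB97M-V/def2-TZVP in 77, is turned round in none and is too close to call in 6; the count holds this pair too.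

When a further pair of the class is taken up, the gap at ωB97M-V/def2-TZVP is estimated as the gap at M06-2X/def2-TZVP, plus or minus 0.4 kcal/mol in eight cases of ten; a single barrier is another matter: its median move, 3.9 kcal/mol, is at least twice the gap's, 0.2 kcal/mol; the 0.4 kcal/mol comes from the spread of the gaps' moves and holds nothing of the error of either level.

Here the gap moves by 0.5 kcal/mol and so lies beyond the 0.4 kcal/mol that eight of ten keep; the pair's order holds: the 3-cyanophenyl member has the lower barrier at M06-2X/def2-TZVP and at ωB97M-V/def2-TZVP.

How often such an estimate holds was counted on some computed cases of the class; for further cases it may hold less often.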